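`C[C:3](=O)[O:9]/[C:6](C)=[N:1]/c1ccoc1`

Bonds first: N1-C3 forms and O9-C3 breaks, in `C[C:3](=O)[O:9]/[C:6](C)=[N:1]/c1ccoc1>>C[C:3](=O)[N:1](c1ccoc1)[C:6](C)=[O:9]`. The step drawn here, read from left to right, is a Mumm rearrangement. Left side first. In the reactant, N1 and C3 stand three bonds apart, along the chain N1, C6, O9, C3. C3 is the carbonyl carbon of an acetyl group, with a methyl group and a doubly bonded oxygen of its own beside O9. C6 carries a methyl group, a single bond to O9 and a double bond to N1. N1 has two neighbours here: C6 and a carbon of a furan ring. That ring has five members, one of them oxygen, and the attachment carbon has no bond to the ring oxygen. Now the right side, an imide with N1 at its centre. C6-O9 rises to a double bond, and C6-N1 drops to a single bond. That makes C6 the carbonyl carbon of a second acetyl group, with O9 as its oxygen. O9, bonded to two carbons on the left, has C6 as its one neighbour on the right. N1 now has three carbon neighbours, C3, C6 and the furan carbon, and no double bond. The comparison is of electronic energies in the gas phase; one set of geometries, optimised at B3LYP-D3(BJ)/def2-SVP, serves both levels; each reaction energy is taken between the reactant and the product, each at its lowest located minimum. For this step the calculation gives a reaction energy of -12.5 kcal/mol at B3LYP/def2-SVP and of -14.9 kcal/mol at B3LYP-D3(BJ)/def2-SVP; that is a shift of -2.4 kcal/mol. Over 147 counted steps of this class, the median shift is -2.5 kcal/mol and eight of ten fall between -3.3 kcal/mol and -1.1 kcal/mol; among those counted, this step lies inside that span. For a further step of this class, take 2.5 kcal/mol off its reaction energy at B3LYP/def2-SVP to estimate the one at B3LYP-D3(BJ)/def2-SVP, with a margin of 1.4 kcal/mol, as far as that span reaches from the median; what the margin covers is the shift's spread among the counted steps, not the error of either level. This step by the rule: -12.5 kcal/mol less 2.5 kcal/mol comes to -15.0 kcal/mol; the calculation at B3LYP-D3(BJ)/def2-SVP has -14.9 kcal/mol; the difference, 0.1 kcal/mol, is inside the margin.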